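`Br/[CH:6]=[CH:1]/[CH:3]=[CH2:8].O=C/[CH:5]=[CH:9]/Cl`

Start with the ring of six atoms in which the bonds change. Four of them, C6, C1, C3 and C8, come from the diene `[CH2:8]=[CH:3]/[CH:1]=[CH:6]/Br`, and two of them, C5 and C9, come from `O=C/[CH:5]=[CH:9]/Cl`. What do you find on the atoms that will join up? C6 carries the bromine and C8 is the methylene end of the diene, while C5 carries the aldehyde group and C9 carries the chlorine. On every path C1-C6 and C8-C3 drop to single bonds, C3-C1 rises to a double bond, and C9-C5 drops to a single bond.

So where is the fork? It lies in the two new bonds, and you can pair the ends in two ways. One way joins C8 to C9 and C6 to C5, the ortho pairing, as in the endo ortho path: `Br/[CH:6]=[CH:1]/[CH:3]=[CH2:8].O=C/[CH:5]=[CH:9]/Cl>>O=C[C@@H:5]1[C@H:6](Br)[CH:1]=[CH:3][CH2:8][C@H:9]1Cl`. The other way joins C8 to C5 and C6 to C9, the meta pairing, as in the exo meta path: `Br/[CH:6]=[CH:1]/[CH:3]=[CH2:8].O=C/[CH:5]=[CH:9]/Cl>>O=C[C@H:5]1[CH2:8][CH:3]=[CH:1][C@H:6](Br)[C@@H:9]1Cl`. Each pairing goes by two names, endo and exo, with the same bonds changing, and that gives you four paths: endo ortho, exo ortho, exo meta and endo meta. How far has each new bond come at the transition state? How high is each barrier? And where do the four transition states differ?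

A word on terms before you meet any progress figures: by bond order is meant the Wiberg bond order in the IAO basis, by charge the IAO charge, at B3LYP-D3(BJ)/def2-SVP.

Take the ortho pairing. In the calculation, C8-C9 stands at 47% of its change in bond order at the transition state of the endo ortho path, and C6-C5 stands at 22% of its change in bond order. Its exo counterpart has the same two new bonds: C8-C9 stands at 46% of its change in bond order at the transition state of the exo ortho path, and C6-C5 stands at 24% of its change in bond order.

Now turn to the meta pairing, where C8 meets C5 and C6 meets C9. Here C8-C5 stands at 31% of its change in bond order at the transition state of the exo meta path, and C6-C9 stands at 41% of its change in bond order. The endo member of this pairing has the same two new bonds: C8-C5 stands at 30% of its change in bond order at the transition state of the endo meta path, and C6-C9 stands at 40% of its change in bond order.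

And where along the path do these four structures stand? The transition state is early in all four paths.

How high, then, are the barriers? What follows is electronic energy at ωB97M-V/def2-TZVP on geometries from B3LYP-D3(BJ)/def2-SVP in the gas phase wherever nothing else is named, with each barrier counted from the separated molecules. In rising order of the barrier in electronic energy above the separated molecules at ωB97M-V/def2-TZVP//B3LYP-D3(BJ)/def2-SVP in the gas phase: the endo ortho path, 17.2 kcal/mol; the endo meta path, 18.3 kcal/mol, and the exo ortho path, 18.4 kcal/mol, and the exo meta path, 18.6 kcal/mol, about the same. The four paths span a range of 1.4 kcal/mol between the lowest and the highest value of the barrier in electronic energy above the separated molecules at ωB97M-V/def2-TZVP//B3LYP-D3(BJ)/def2-SVP in the gas phase in the series.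

Compare the two endo paths, which differ in the pairing alone. The barrier in electronic energy above the separated molecules at ωB97M-V/def2-TZVP//B3LYP-D3(BJ)/def2-SVP in the gas phase of the endo meta path lies 1.1 kcal/mol above that of the endo ortho path. The endo ortho path is favoured over the endo meta path, of the paths computed. Now keep the ortho pairing and change the other name: the barrier in electronic energy above the separated molecules at ωB97M-V/def2-TZVP//B3LYP-D3(BJ)/def2-SVP in the gas phase of the exo ortho path lies 1.2 kcal/mol above that of the endo ortho path. Change both names at once, and the barrier in electronic energy above the separated molecules at ωB97M-V/def2-TZVP//B3LYP-D3(BJ)/def2-SVP in the gas phase of the endo ortho path lies 1.4 kcal/mol below that of the exo meta path.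

Where do the transition states differ? Ask about the ortho pairing: which of its two new bonds has come further? C8-C9 is further along than C6-C5 at the transition state of the endo ortho path, and at the transition state of the exo ortho path, C8-C9 is further along than C6-C5.

Next, look at the carbon that carries the aldehyde group. The two optimised ortho structures have a charge of -0.20 e on C5 at the transition state of the endo ortho path and a charge of -0.21 e on C5 at the transition state of the exo ortho path. The two meta structures have a charge of -0.21 e on C5 at the transition state of the exo meta path and a charge of -0.19 e on C5 at the transition state of the endo meta path.

And the carbon that carries the chlorine? The ortho structures show a charge of -0.10 e on C9 at the transition state of the endo ortho path and a charge of -0.09 e on C9 at the transition state of the exo ortho path. The meta structures show a charge of -0.10 e on C9 at the transition state of the exo meta path and a charge of -0.12 e on C9 at the transition state of the endo meta path.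

What remains is the balance between the two sides of each equation, with the new ring closed. The computed figure for the pairing you met at the start is a reaction energy on the endo ortho path of -47.4 kcal/mol in electronic energy between the separate, relaxed molecules of the two sides at ωB97M-V/def2-TZVP//B3LYP-D3(BJ)/def2-SVP in the gas phase. Its exo counterpart comes to a reaction energy on the exo ortho path of -47.0 kcal/mol in electronic energy between the separate, relaxed molecules of the two sides at ωB97M-V/def2-TZVP//B3LYP-D3(BJ)/def2-SVP in the gas phase. Across the fork, the calculation has a reaction energy on the exo meta path of -46.1 kcal/mol in electronic energy between the separate, relaxed molecules of the two sides at ωB97M-V/def2-TZVP//B3LYP-D3(BJ)/def2-SVP in the gas phase. The fourth path shows a reaction energy on the endo meta path of -46.0 kcal/mol in electronic energy between the separate, relaxed molecules of the two sides at ωB97M-V/def2-TZVP//B3LYP-D3(BJ)/def2-SVP in the gas phase.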